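Take this step with me and read it from the left: `C[C:7](=[C:2](N)N)/[C:9](C)=[C:3](/C)N>>C[C:7]1=[C:9](C)[C:3](C)(N)[C:2]1(N)N`. The forecaster pictured a four-electron electrocyclic ring closure as soon as it saw these two structures.

What can you read straight off the drawing? The open chain has double bonds at C2-C7 and C9-C3, joined through the single bond C7-C9. C2 carries two amino groups, C3 carries one amino group and one methyl group, and C7 and C9 carry one methyl group each. C2-C3 forms and closes a four-membered ring. C7-C9 rises to a double bond, and C2-C7 and C9-C3 drop to single bonds.

How high should such a closure climb? The forecaster reasoned that building a four-membered ring from a conjugated diene should cost energy. It reasoned that the heavy substitution should already push the open chain up in energy and make the twist toward the saddle point cheaper. It thought the amino groups on C2 and C3 would raise the highest occupied orbital of the diene and strengthen the overlap between the termini. The forecaster concluded that these effects should bring the barrier below that of a bare diene closure.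

And the look of the saddle point? The forecaster argued that a product lying above its reactant should make the saddle point resemble the product. It expected a short C2-C3 distance there. The forecaster judged the position late.

Now you can turn to the calculation. It locates a structure with a single imaginary frequency of 291i cm-1, and the path runs in one stage.

Energies are given in electronic energy at M06-2X/def2-TZVP//B3LYP-D3(BJ)/def2-SVP in the gas phase, unless something else is named, and a barrier is counted from the minimum at the reactant end of the path. How far apart do the two ends of the path lie? The closure comes with a reaction energy in electronic energy between the minima at the two ends of the path at M06-2X/def2-TZVP//B3LYP-D3(BJ)/def2-SVP in the gas phase that comes to 16.7 kcal/mol. And how high is the pass between them? Keeping the structures of the saddle point and of the minima on both sides as B3LYP-D3(BJ)/def2-SVP gave them, the barrier in electronic energy above the minimum at the reactant end of the path in the gas phase is 46.2 kcal/mol at B3LYP-D3(BJ)/def2-SVP, 49.3 kcal/mol at ωB97M-V/def2-TZVP and 51.3 kcal/mol at M06-2X/def2-TZVP. The blind forecast of 33.0 kcal/mol for the barrier in electronic energy above the minimum at the reactant end of the path at M06-2X/def2-TZVP//B3LYP-D3(BJ)/def2-SVP in the gas phase was 18.3 kcal/mol too low.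

Next, look at the forming bond. Begin at the finished ring, which has C2-C3 measuring 1.63 Å at the product end of the path. Step back along the path and you reach C2-C3 measuring 2.29 Å at the transition state. The forecast of 2.15 Å for C2-C3 was 0.14 Å too short, which counts as a hit.

Now to the electrons. By bond order is meant the Wiberg bond order in the IAO basis, by charge the IAO charge, at B3LYP-D3(BJ)/def2-SVP. Take the two termini in turn: the calculation pairs C2 with a charge of 0.21 e at the reactant end of the path with C2 with a charge of 0.26 e at the transition state. Its partner shows C3 with a charge of 0.09 e at the reactant end of the path and then C3 with a charge of -0.01 e at the transition state.

How far have the bonds come? The new link shows a C2-C3 bond order of 0.36. The three bonds of the old chain show a C2-C7 bond order of 1.15, a C7-C9 bond order of 1.53 and a C9-C3 bond order of 1.28. C2-C3 has made 39% of its change in bond order. The blind forecast that the transition state would be late does not hold: the transition state is early.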